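Start with the first thought a forecaster would have on seeing these structures: which of the new bonds should run ahead of the other? Here is the step as drawn, and I want you to read it slowly: `C1C[N+:3]([O-:1])=[CH:4]C1.C/[CH:5]=[CH:6]/[N+](=O)[O-]>>C[C@H:5]1[C@@H:4]2CCC[N:3]2[O:1][C@@H:6]1[N+](=O)[O-]`.

As drawn, from left to right, this step is a 1,3-dipolar cycloaddition of a nitrone to an alkene.

Partner A is `[O-:1][N+:3]1=[CH:4]CCC1`, which bears O1, N3 and C4, and partner B is `C/[CH:5]=[CH:6]/[N+](=O)[O-]`, which bears C5 and C6.

What can you read off the drawing? Partner A is a five-membered ring, with a double bond between N3 and C4. N3 carries the positive charge and O1 the negative one. In partner B the nitro group stands on C6 and the methyl group on C5. Two bonds form, C4-C5 and O1-C6, and they close a new five-membered ring. The path we follow today is the endo one.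

Now you have only the drawing, so how would you reason? The forecaster reasoned that nucleophilic attack on the conjugated acceptor should concentrate at C4-C5. It expected that bond to be the more advanced one. The forecaster expected O1-C6 to form later and to be clearly the longer of the two at the transition state. The forecaster reasoned that the strong pull of the nitro group should keep the barrier down, and that leaving the complex should add some cost. The forecaster concluded that a strongly polarised, exothermic cycloaddition should have an early transition state, with both forming bonds still long.

Now let us turn to the calculation. The optimised saddle point has a single imaginary frequency of 440i cm-1. Begin with the new carbon-carbon bond, where the geometry shows a C4-C5 distance of 1.98 Å at the transition state. The forecast of 2.15 Å for C4-C5 proved 0.17 Å too long.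

And the carbon-oxygen bond? The same geometry has an O1-C6 distance of 2.22 Å. The forecast of 2.55 Å for O1-C6 proved 0.33 Å too long.

Distances tell you only so much, so how far have these bonds really come? For that you need a definition: the bond orders are of Wiberg's kind, in the IAO basis and the charges are IAO charges, at B3LYP-D3(BJ)/def2-SVP. The structure carries a C4-C5 bond order of 0.51 at the transition state and an O1-C6 bond order of 0.28. C4-C5 has covered 52% of the way to its product bond order, and O1-C6 has covered 25% of the way to its product bond order. The two forming bonds have made 38% of their change in bond order on average, with a synchronicity of 0.65 at the transition state. The blind forecast that the transition state would be early holds: this is an early transition state.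

What of the bonds inside the partners? Here you find a C4-N3 bond order of 1.25 at the transition state, a C5-C6 bond order of 1.38 and an O1-N3 bond order of 1.32.

What moves as the system crosses the saddle point? Of the stretching of the two forming bonds in the imaginary mode, C4-C5 makes up 85%. The path runs in one stage, and along the path C4-C5 changes before O1-C6.

Think about the electrons next. Where does the charge go? Partner A has given up 0.16 e of charge at the transition state, and partner B has taken up 0.16 e of charge at the transition state. How do the frontier orbitals line up? Partner A brings the HOMO of partner A at -5.8 eV at B3LYP-D3(BJ)/def2-SVP, and partner B brings the LUMO of partner B at -2.4 eV at B3LYP-D3(BJ)/def2-SVP. The gap from the HOMO of partner B to the LUMO of partner A at B3LYP-D3(BJ)/def2-SVP, 7.5 eV, is larger than the gap from the HOMO of partner A to the LUMO of partner B at B3LYP-D3(BJ)/def2-SVP, 3.4 eV.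

Now we come to the energies. Keep this convention in mind: energies are given in electronic energy at ωB97M-V/def2-TZVP//B3LYP-D3(BJ)/def2-SVP in the gas phase and a barrier is counted from the complex of the two partners, unless something else is named. What does it cost to bend the partners into their shapes at the saddle point? The electronic distortion energy of partner A at B3LYP-D3(BJ)/def2-SVP in the gas phase, 14.9 kcal/mol, and that of partner B, 14.0 kcal/mol, are about the same. Against that cost stands an electronic interaction energy of -27.4 kcal/mol between the two distorted partners at the transition state at B3LYP-D3(BJ)/def2-SVP in the gas phase. The whole step comes with a -26.1 kcal/mol reaction energy at ωB97M-V/def2-TZVP//B3LYP-D3(BJ)/def2-SVP in the gas phase, in electronic energy, between the minima at the two ends of the path.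

So how high is the climb? The calculation gives a barrier of 16.3 kcal/mol at ωB97M-V/def2-TZVP//B3LYP-D3(BJ)/def2-SVP in the gas phase, in electronic energy, above the complex of the two partners. The blind forecast of 13.5 kcal/mol for the barrier in electronic energy above the complex of the two partners at ωB97M-V/def2-TZVP//B3LYP-D3(BJ)/def2-SVP in the gas phase proved 2.8 kcal/mol too low.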